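`Fc1cccc([N:5]=[N+:2]=[N-:3])c1.C[C:6](C)=[CH2:4]`

A phenyl ring stands on N5, the inner nitrogen of the azide chain, and this ring carries a fluorine atom meta to N5. The neighbouring N2 bears a formal positive charge and no substituent, while the terminal N3 bears a formal negative charge and likewise no substituent. The azide partner is the aryl azide `Fc1cccc([N:5]=[N+:2]=[N-:3])c1`. Its partner is isobutene, `C[C:6](C)=[CH2:4]`, a small alkene with two unlike ends: C6 carries two methyl groups, and C4 is a bare methylene end with two hydrogens. Each nitrogen of the chain is drawn with double bonds, N5 to N2 and N2 to N3, and the alkene has its double bond between C6 and C4.

The two molecules join end to end. Two new bonds form, N5-C6 and N3-C4, so the substituted nitrogen meets the carbon with the two methyl groups, and the bare terminal nitrogen meets the methylene end. In the same step, N5-N2 drops to a single bond and C6-C4 drops to a single bond. A double bond is drawn between N2 and N3 in the azide, and one is drawn there in the product too.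

The product is `C[C:6]1(C)[N:5](c2cccc(F)c2)[N:2]=[N:3][CH2:4]1`, a triazoline with a ring of five atoms: N5, N2, N3, C4 and C6. No atom is lost, and the formal charges of the azide are gone. The fluorinated phenyl ring stays on N5, now a ring nitrogen with three single bonds. Both methyl groups stay on C6, now a ring carbon bonded to N5 and C4. The methylene group, C4, lies in the ring between C6 and N3.

For this reaction's class there is a card, counted over 47 reactions that we computed ourselves; as drawn, each is a 1,3-dipolar cycloaddition of an azide to an alkene, and each has a path that joins its two ends; all of them are computed here along the path that bonds the substituted carbon of the alkene to the substituted nitrogen of the azide, and pair an azide with a 1,1-disubstituted alkene. Energies are electronic energies at ωB97M-V/def2-TZVP//B3LYP-D3(BJ)/def2-SVP in the gas phase; a barrier counts from the separated molecules. On the card the middle eight tenths of the barriers run from 16.1 kcal/mol to 21.1 kcal/mol, around a median of 18.1 kcal/mol. How far such an estimate carries, the members show: left out in turn and given the median of the others, they are missed by 2.1 kcal/mol on the mean; for 57% of them the estimate lies within two kcal/mol. Made without this reaction, the estimate is 18.1 kcal/mol. The calculation gives a barrier of 19.8 kcal/mol. Against the card's middle eight tenths this barrier lies inside the span. The estimate came out 1.7 kcal/mol too low, a miss about as large as the card's mean error of 2.1 kcal/mol. At the saddle point, for N5-C6 eight of ten of the card's reactions have 2.15 Å to 2.27 Å, the card estimates 2.20 Å, and the calculation gives 2.26 Å; for N3-C4 eight of ten of the card's reactions have 1.99 Å to 2.12 Å, the card estimates 2.06 Å, and the calculation gives 2.06 Å. By how far its bonds have changed, this is an early transition state.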